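Shown `C[S:2]CC1OCCO1.COC(=O)[CH2:3][Br:4]>>COC(=O)[CH2:3][S@@+:2](C)CC1OCCO1.[Br-:4]`, the forecaster pictured a sulfide sulfur attacking a primary methylene carbon from the back and pushing out bromide. The step drawn here, read from left to right, is a bimolecular alkylation of a sulfide by an alkyl halide to a sulfonium salt. Partner A is `C[S:2]CC1OCCO1`, which bears S2, and partner B is `COC(=O)[CH2:3][Br:4]`, which bears C3 and Br4. In the drawing, S2 carries a methyl group and a methylene group. That methylene group leads to a five-membered ring with two oxygen atoms. C3 stands between the ester group and Br4. S2-C3 forms and C3-Br4 breaks.

What has to be known about the sulfur? The forecaster judged it a soft, moderately good nucleophile. The forecaster assumed that the ring oxygens would pull on it only mildly. And the carbon? The ester group should activate C3 toward backside attack, and bromide should be a good leaving group. Where would the saddle point stand between the two ends? The forecaster reasoned that charge would be created from neutral molecules. The forecaster concluded that the transition state would be central. And the lengths there? The forecaster reasoned that sulfur would form a long bond, so that S2-C3 should remain clearly stretched at the saddle point. C3-Br4 should be stretched as well, by a somewhat smaller fraction of its length. From the sulfur nucleophile and the carbonyl beside C3, the forecaster inferred a single figure for the barrier.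

Each of these claims now needs its own test, and the first question is how many events the path contains. Along the path the bonds change in one stage. The saddle point on that path has a single imaginary frequency of 396i cm-1. Which motion does that mode carry? Of the stretching of the two forming and breaking bonds in the imaginary mode, S2-C3 makes up 54%.

How long is S2-C3 at the saddle point, and what length must it reach? The calculation holds two values for this bond: S2-C3 measuring 1.82 Å at the product end of the path and S2-C3 measuring 2.43 Å at the transition state. The forecast of 2.35 Å for S2-C3 is 0.08 Å shorter than the calculated value and counts as a hit.

For C3-Br4 the question runs the other way: what does it start from, and how far has it stretched? The optimised structures have C3-Br4 measuring 1.97 Å at the reactant end of the path and C3-Br4 measuring 2.49 Å at the transition state. Turning to the bromine end, the forecast of 2.45 Å for C3-Br4 is 0.04 Å shorter than the calculated value and counts as a hit.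

Lengths leave a further question open: how far has each bond come in terms of bonding? That asks for a measure. By bond order is meant the Wiberg bond order in the IAO basis, by charge the IAO charge, at B3LYP-D3(BJ)/ma-def2-SVP (with p functions on hydrogen). The saddle point has an S2-C3 bond order of 0.41 at the transition state and a C3-Br4 bond order of 0.44. Set against the two ends of the path, S2-C3 stands at 42% of its change in bond order, and C3-Br4 stands at 55% of its change in bond order. On average the two forming and breaking bonds stand at 48% of their change in bond order, and the step has a synchronicity of 0.86 at the transition state. The blind forecast that the transition state would be central holds: the saddle point is central.

How much charge has crossed between the molecules by then? In the computed structure, partner A has given up 0.43 e of charge at the transition state, and partner B has taken up 0.43 e of charge at the transition state. Where does it come from and where does it go? S2 shows a charge of 0.04 e on S2 at the reactant end of the path and a charge of 0.33 e on S2 at the transition state. On Br4 the calculation has a charge of -0.07 e on Br4 at the reactant end of the path and a charge of -0.57 e on Br4 at the transition state.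

The energies are all that remain to be asked about. The level is ωB97M-V/def2-TZVP//B3LYP-D3(BJ)/ma-def2-SVP (with p functions on hydrogen) in a conductor-like polarizable continuum model of acetonitrile and the energies are given in electronic energy, unless something else is named; a barrier is counted from the separated molecules; the geometries were optimised in that medium too. Which pair of frontier orbitals stands closer? The gap from the HOMO of partner B to the LUMO of partner A at B3LYP-D3(BJ)/ma-def2-SVP (with p functions on hydrogen), 8.2 eV, is larger than the gap from the HOMO of partner A to the LUMO of partner B at B3LYP-D3(BJ)/ma-def2-SVP (with p functions on hydrogen), 4.7 eV. What separates the two sides of the step? The calculation arrives at a reaction energy of -5.4 kcal/mol in electronic energy between the separate, relaxed molecules of the two sides at ωB97M-V/def2-TZVP//B3LYP-D3(BJ)/ma-def2-SVP (with p functions on hydrogen) in a conductor-like polarizable continuum model of acetonitrile.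

What does the climb to the saddle point cost each molecule? The electronic distortion energy of partner A at B3LYP-D3(BJ)/ma-def2-SVP (with p functions on hydrogen) in a conductor-like polarizable continuum model of acetonitrile, 3.1 kcal/mol, is smaller than that of partner B, 23.4 kcal/mol. And what pays part of that bill? The 3.1 kcal/mol of electronic energy to distort partner A, the 23.4 kcal/mol of electronic energy to distort partner B and the electronic interaction energy of -18.6 kcal/mol between them add up to the barrier of 7.9 kcal/mol in electronic energy above the separated molecules at B3LYP-D3(BJ)/ma-def2-SVP (with p functions on hydrogen) in a conductor-like polarizable continuum model of acetonitrile.

How high, finally, is the climb? The answer comes to a barrier in electronic energy above the separated molecules at ωB97M-V/def2-TZVP//B3LYP-D3(BJ)/ma-def2-SVP (with p functions on hydrogen) in a conductor-like polarizable continuum model of acetonitrile that comes to 16.2 kcal/mol. The blind forecast of 17.0 kcal/mol for the barrier in electronic energy above the separated molecules at ωB97M-V/def2-TZVP//B3LYP-D3(BJ)/ma-def2-SVP (with p functions on hydrogen) in a conductor-like polarizable continuum model of acetonitrile lies 0.8 kcal/mol over the calculated value and counts as a hit.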